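Notes to self, starting from the drawing: `O=C[c:2]1[cH:3][cH:4]o[cH:5]1.FC(F)C[CH:8]=[O:6]>>O=C[C:2]1=[CH:3][C@H:4]2O[C@@H:5]1[O:6][C@H:8]2CC(F)F`.

The left molecule is a five-membered ring with one ring oxygen. C4 and C5 are the two ring carbons bonded to that oxygen. C5 sits right next to C2, and C2 carries the formyl group. C4 has C3 next to it, and C3 carries a hydrogen. The right molecule is an aldehyde: C8 is its carbonyl carbon, O6 its oxygen, and C8 also carries a methylene group that leads on to a carbon with two fluorines. So one reacting atom of the ring stands beside the formyl-bearing carbon, and the other stands beside a plain ring carbon.

In the product, C4-C8 and C5-O6 are new bonds, so two bonds form, and the ring oxygen now bridges C4 and C5. C3-C2 rises to a double bond, C4-C3 drops to a single bond, C2-C5 drops to a single bond, and C8-O6 drops to a single bond. The formyl group stays on C2.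

As drawn, from left to right, this step is a hetero-Diels-Alder reaction of a diene with a heterodienophile.

The saddle point and the minima on both sides were optimised at B3LYP-D3(BJ)/def2-SVP, and every other level here is a single point on those geometries. At the saddle point the reacting atoms form a ring of six atoms, and the shape is endo.

What is open? How high is this saddle point? How far does that number differ from level to level? And what happens to the energy between the two ends of the step?

Unless the sentence names something else, read every energy as electronic energy at B3LYP-D3(BJ)/def2-SVP in the gas phase and every barrier as measured from the separated molecules.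

Home base: the calculation finds a barrier that comes to 22.3 kcal/mol above the separated molecules, in electronic energy at B3LYP-D3(BJ)/def2-SVP in the gas phase. Between the two ends of the step lies a 5.4 kcal/mol reaction energy between the separate, relaxed molecules of the two sides, in electronic energy at B3LYP-D3(BJ)/def2-SVP in the gas phase.

Next on my list, the single points give a barrier that comes to 27.3 kcal/mol above the separated molecules, in electronic energy at B3LYP-D3(BJ)/def2-TZVP//B3LYP-D3(BJ)/def2-SVP in the gas phase. For the two ends of the step they give a 10.8 kcal/mol reaction energy between the separate, relaxed molecules of the two sides, in electronic energy at B3LYP-D3(BJ)/def2-TZVP//B3LYP-D3(BJ)/def2-SVP in the gas phase. From B3LYP-D3(BJ)/def2-SVP to B3LYP-D3(BJ)/def2-TZVP//B3LYP-D3(BJ)/def2-SVP the barrier, counted from the separated molecules, rises by 5.0 kcal/mol; both barriers are in electronic energy in the gas phase.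

Last on my list, another set of single points gives a barrier that comes to 28.4 kcal/mol above the separated molecules, in electronic energy at B3LYP/6-31G(d)//B3LYP-D3(BJ)/def2-SVP in the gas phase. The two ends of the step come out with a 9.6 kcal/mol reaction energy between the separate, relaxed molecules of the two sides, in electronic energy at B3LYP/6-31G(d)//B3LYP-D3(BJ)/def2-SVP in the gas phase. From B3LYP-D3(BJ)/def2-SVP to B3LYP/6-31G(d)//B3LYP-D3(BJ)/def2-SVP the barrier, counted from the separated molecules, rises by 6.1 kcal/mol; both barriers are in electronic energy in the gas phase. Outside that comparison, ωB97M-V/def2-TZVP, which benchmarks usually find more accurate, gives this step a reaction energy of +2.1 kcal/mol on the same geometries.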